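The azide `[N-:2]=[N+:1]=[N:6]c1ccccc1Cl` carries its one substituent on N6: a phenyl ring with a chlorine on the ring carbon next to the point of attachment. N1 stands in the middle of the azide chain, and the terminal nitrogen N2 bears no group. The alkyne `[CH:4]#[C:7]C` has two different ends, C7 with a methyl group and C4 with a hydrogen. The two molecules can meet in two orientations, and what differs between them is which nitrogen meets which carbon.

One orientation is drawn as `Clc1ccccc1[N:6]=[N+:1]=[N-:2].C[C:7]#[CH:4]>>C[c:7]1[n:2][n:1][n:6](-c2ccccc2Cl)[cH:4]1`. Here N6-C4 and N2-C7 form in the same step, and the methyl group ends up on the ring carbon bonded to N2; this is the substituted carbon at terminal nitrogen path. The other orientation is drawn as `Clc1ccccc1[N:6]=[N+:1]=[N-:2].C[C:7]#[CH:4]>>C[c:7]1[n:6](-c2ccccc2Cl)[n:1][n:2][cH:4]1`. There N6-C7 and N2-C4 form in the same step, and the methyl group and the aryl ring then sit on neighbouring ring atoms; this is the substituted carbon at substituted nitrogen path. Both products are triazoles, each with a ring of five atoms, three of them nitrogen.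

From the structures one would expect two small effects to compete. The forecaster reasoned that N2 and C4 should be the more reactive ends of the two molecules, and it thought that the electronic effect would join these two atoms. The forecaster judged that this electronic bias would be weak for a simple methyl group. It argued that the twisted aryl ring on N6 would suffer a real penalty beside the methyl group on C7. The forecaster expected that this penalty would tip the balance narrowly, and that the substituted carbon at terminal nitrogen path would have the lower barrier.

Energies are given in electronic energy at ωB97M-V/def2-TZVP//B3LYP-D3(BJ)/def2-SVP in the gas phase and a barrier is counted from the separated molecules, unless something else is named. The blind forecast that the substituted carbon at terminal nitrogen path would have the lower barrier does not hold: the barrier in electronic energy above the separated molecules at ωB97M-V/def2-TZVP//B3LYP-D3(BJ)/def2-SVP in the gas phase on the substituted carbon at terminal nitrogen path, 19.0 kcal/mol, and that on the substituted carbon at substituted nitrogen path, 18.4 kcal/mol, are about the same.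

As for the gap itself, the barrier in electronic energy above the separated molecules at ωB97M-V/def2-TZVP//B3LYP-D3(BJ)/def2-SVP in the gas phase of the substituted carbon at substituted nitrogen path and that of the substituted carbon at terminal nitrogen path lie 0.6 kcal/mol apart, which counts as about the same. The substituted carbon at substituted nitrogen path and the substituted carbon at terminal nitrogen path lie too close to name a winner.

What remains is to follow each path to its transition state and to compare the structures there. The bond orders are of Wiberg's kind, in the IAO basis, at B3LYP-D3(BJ)/def2-SVP. Beyond the forming bonds, the computed orders of N1-N2 and C4-C7 go down on both paths, and on the substituted carbon at substituted nitrogen path that of N6-N1 goes down as well.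

Consider the forming bonds of the substituted carbon at terminal nitrogen path. N6-C4 has covered 22% of the way to its product bond order at the transition state of the substituted carbon at terminal nitrogen path, and N2-C7 has covered 24% of the way to its product bond order. N2-C7 and N6-C4 are about equally far along at the transition state of the substituted carbon at terminal nitrogen path.

Now the other path. At its transition state the reacting atoms form a ring of five atoms, with N6-C7 and N2-C4 as the forming bonds. N6-C7 has covered 19% of the way to its product bond order at the transition state of the substituted carbon at substituted nitrogen path, and N2-C4 has covered 26% of the way to its product bond order.

For the two paths side by side, the mean share of their change in bond order that the two forming bonds have made at the transition state of the substituted carbon at terminal nitrogen path, 23%, and that at the transition state of the substituted carbon at substituted nitrogen path, 23%, are about the same. Synchronicity puts a single figure on the balance between the two forming bonds. The synchronicity at the transition state of the substituted carbon at substituted nitrogen path, 0.86, is smaller than that at the transition state of the substituted carbon at terminal nitrogen path, 0.97. On the place of the saddle point along the path, the transition state is early in both paths.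

To the products now. The reaction energy in electronic energy between the separate, relaxed molecules of the two sides at ωB97M-V/def2-TZVP//B3LYP-D3(BJ)/def2-SVP in the gas phase on the substituted carbon at terminal nitrogen path, -72.4 kcal/mol, and that on the substituted carbon at substituted nitrogen path, -73.0 kcal/mol, are about the same. A second pair of barriers completes the comparison: the barrier in electronic energy above the separated molecules at B3LYP-D3(BJ)/def2-SVP in the gas phase on the substituted carbon at terminal nitrogen path, 14.1 kcal/mol, and that on the substituted carbon at substituted nitrogen path, 13.3 kcal/mol, are about the same.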